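Faced with `C/[N+:9]([CH2-:2])=[CH:6]/[C:4](C)=[O:8].C1COC([C:7]#[CH:3])O1>>C[N:9]1[CH2:2][C:7](C2OCCO2)=[CH:3][C@@H:6]1[C:4](C)=[O:8]`, the forecaster reasoned that C2 and C6 would not behave alike. The step drawn here, read from left to right, is a 1,3-dipolar cycloaddition of an azomethine ylide to an alkyne. Partner A is `[CH2-:2]/[N+:9](C)=[CH:6]\[C:4](C)=[O:8]`, which bears C2, C4, C6, O8 and N9, and partner B is `[CH:3]#[C:7]C1OCCO1`, which bears C3 and C7.

What can be read off the drawing? C2 is a methylene end joined to N9, and N9 also bears a methyl group. C6 is joined to N9 by the drawn double bond and carries the acetyl group, with C4 as its carbonyl carbon and O8 as its oxygen. On partner B, C7 bears the dioxolane ring and C3 is the terminal carbon of the triple bond. Two bonds form, C6-C3 and C2-C7, so a five-membered ring closes through N9. Three things then have to be known: how high the barrier stands, how long the two forming bonds are at the saddle point, and where that saddle point lies along the path.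

The forecaster reasoned that the bare methylene end C2 would carry the negative charge. It reasoned that the acetyl group would draw charge away from C6 and leave that end less reactive. The forecaster judged that partner B lacked a real activating group. It argued that the acetyl group would also stabilise the ylide. The forecaster concluded that both points should push the barrier up. It expected C2-C7 to be the shorter forming bond and C6-C3 the longer one. The forecaster assumed that both bonds would still be stretched well beyond their final lengths. It concluded that the ring would be far from closed and that the transition state should be early.

How high is the climb? Before any height can be trusted, its terms have to be fixed. Unless something else is named, an energy here is an enthalpy at ωB97M-V/def2-TZVP on geometries from B3LYP-D3(BJ)/def2-SVP in the gas phase and a barrier is counted from the complex of the two partners. Does the answer hang on the choice of functional? Level after level on the same structures (the saddle point and the minima on both sides, from B3LYP-D3(BJ)/def2-SVP), the barrier in enthalpy above the complex of the two partners in the gas phase reads 8.1 kcal/mol at B3LYP-D3(BJ)/def2-SVP, 9.1 kcal/mol at M06-2X/6-311+G(d,p), 9.9 kcal/mol at M06-2X/def2-TZVP, 10.9 kcal/mol at ωB97X-D/def2-TZVP and 9.4 kcal/mol at ωB97M-V/def2-TZVP. The blind forecast of 16.5 kcal/mol for the barrier in enthalpy above the complex of the two partners at ωB97M-V/def2-TZVP//B3LYP-D3(BJ)/def2-SVP in the gas phase lies 7.1 kcal/mol over the calculated value. Over the whole step the calculation has a -63.5 kcal/mol reaction energy at ωB97M-V/def2-TZVP//B3LYP-D3(BJ)/def2-SVP in the gas phase, in enthalpy, between the minima at the two ends of the path.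

Does one saddle point cover the whole change? The structure found has a single imaginary frequency of 329i cm-1. Along the path the bonds change in one stage.

Now the geometry of that saddle point. Take the bond from C6 to the terminal carbon: the optimised structure has a C6-C3 distance of 2.52 Å at the transition state. The forecast of 2.40 Å for C6-C3 is 0.12 Å shorter than the calculated value and counts as a hit. What of the bond to the carbon bearing the dioxolane ring? Here the computed structure shows a C2-C7 distance of 2.29 Å. The forecast of 2.25 Å for C2-C7 is 0.04 Å shorter than the calculated value and counts as a hit. How is the motion across the saddle shared out? C6-C3 makes up 29% of the stretching of the two forming bonds in the imaginary mode, and C2-C7 makes up 71% of the stretching of the two forming bonds in the imaginary mode. And what do these bonds measure once the ring stands? The path ends with a C6-C3 distance of 1.51 Å at the product end of the path and a C2-C7 distance of 1.51 Å.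

Which partner feeds which? Among the frontier orbitals, the gap from the HOMO of partner A to the LUMO of partner B at B3LYP-D3(BJ)/def2-SVP, 5.8 eV, is smaller than the gap from the HOMO of partner B to the LUMO of partner A at B3LYP-D3(BJ)/def2-SVP, 6.1 eV. To follow the electrons themselves, the measures need defining. Bond orders are Wiberg bond orders in the IAO basis and charges are IAO charges, at B3LYP-D3(BJ)/def2-SVP. In the calculation, partner A has given up 0.11 e of charge at the transition state, and partner B has taken up 0.11 e of charge at the transition state.

What of the neighbouring bonds? The saddle point carries a bond order of 2.58 for C3-C7 at the transition state, a bond order of 1.39 for C2-N9 and a bond order of 1.67 for C4-O8. Where do the forming bonds stand on the same measure? The bond order of C6-C3 at the transition state, 0.20, is smaller than that of C2-C7, 0.27. Counted against their whole change along the path, C6-C3 has made 19% of its change in bond order at the transition state, and C2-C7 has made 27% of its change in bond order. On average the two forming bonds stand at 23% of their change in bond order. The blind forecast that the transition state would be early holds: the saddle point is early.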